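What sits on and next to the reacting atoms? In `COC(=O)[N-:5][N+:4](C)=[CH2:1]` the methylene carbon C1 is doubly bonded to N4, which carries a methyl group and a formal positive charge. Its neighbour N5 carries the formal negative charge and a methyl ester group. In `O=C[CH:8]=[CH2:7]` the terminal carbon C7 is doubly bonded to C8, and C8 bears the formyl group.

Which bonds must change to reach `COC(=O)[N:5]1[N:4](C)[CH2:1][CH2:7][C@@H:8]1C=O`? C1-C7 forms and N5-C8 forms. C1-N4 drops to a single bond, and C7-C8 drops to a single bond. The product is a saturated five-membered ring with two adjacent nitrogen atoms, and neither of them has a formal charge any more. The saddle point located for this step is the exo one, with the aldehyde s-cis.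

How high a climb would one expect from the structures alone? The forecaster reasoned that the ester group on N5 takes away some of the nucleophilic character of the charged partner. It thought that the aldehyde-bearing alkene should nevertheless be a willing partner and that the two should suit each other electronically. For the energy released, the forecaster argued that two pi bonds are exchanged for two sigma bonds and that the separated charges would collapse into a neutral ring. It expected ring closure and the lost conjugation of the alkene with its formyl group to take something back.

In which convention are the energies quoted? Throughout, the level is ωB97M-V/def2-TZVP//B3LYP-D3(BJ)/def2-SVP in the gas phase and the energies are given in electronic energy, unless something else is named; a barrier is counted from the separated molecules.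

What does the saddle point cost in that convention? The computed result is a barrier in electronic energy above the separated molecules at ωB97M-V/def2-TZVP//B3LYP-D3(BJ)/def2-SVP in the gas phase that comes to 1.8 kcal/mol. On this height, the blind forecast of 12.0 kcal/mol for the barrier in electronic energy above the separated molecules at ωB97M-V/def2-TZVP//B3LYP-D3(BJ)/def2-SVP in the gas phase was 10.2 kcal/mol too high.

What does the ring closure return? From reactants to product there is a reaction energy of -51.2 kcal/mol in electronic energy between the separate, relaxed molecules of the two sides at ωB97M-V/def2-TZVP//B3LYP-D3(BJ)/def2-SVP in the gas phase. The blind forecast of -35.0 kcal/mol for the reaction energy in electronic energy between the separate, relaxed molecules of the two sides at ωB97M-V/def2-TZVP//B3LYP-D3(BJ)/def2-SVP in the gas phase was 16.2 kcal/mol too high.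

What do other levels make of the same geometries? Side by side, keeping the structures of the saddle point and of the minima on both sides as B3LYP-D3(BJ)/def2-SVP gave them, the barrier in electronic energy above the separated molecules in the gas phase is -4.5 kcal/mol at B3LYP-D3(BJ)/def2-SVP, -3.9 kcal/mol at B3LYP-D3(BJ)/6-31G(d), 1.1 kcal/mol at ωB97X-D/6-311+G(d,p), 3.0 kcal/mol at ωB97X-D/def2-TZVP and 1.8 kcal/mol at ωB97M-V/def2-TZVP. Against the geometry's own level, going from B3LYP-D3(BJ)/def2-SVP to B3LYP-D3(BJ)/6-31G(d)//B3LYP-D3(BJ)/def2-SVP, in electronic energy in the gas phase, moves the barrier, counted from the separated molecules, by 0.7 kcal/mol, which counts as about the same. With another functional, going from B3LYP-D3(BJ)/def2-SVP to ωB97X-D/6-311+G(d,p)//B3LYP-D3(BJ)/def2-SVP, in electronic energy in the gas phase, raises the barrier, counted from the separated molecules, by 5.6 kcal/mol. With that functional and the other basis set, going from B3LYP-D3(BJ)/def2-SVP to ωB97X-D/def2-TZVP//B3LYP-D3(BJ)/def2-SVP, in electronic energy in the gas phase, raises the barrier, counted from the separated molecules, by 7.5 kcal/mol.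

What does a continuum around the molecules do to the barrier? For toluene, going from the gas phase to a conductor-like polarizable continuum model of toluene at B3LYP-D3(BJ)/def2-SVP, in electronic energy, raises the barrier, counted from the separated molecules, by 2.0 kcal/mol, and going from the gas phase to the SMD (solvation model based on density) continuum model of toluene at B3LYP-D3(BJ)/def2-SVP, in electronic energy, raises the barrier, counted from the separated molecules, by 1.2 kcal/mol. For acetonitrile, going from the gas phase to a conductor-like polarizable continuum model of acetonitrile at B3LYP-D3(BJ)/def2-SVP, in electronic energy, raises the barrier, counted from the separated molecules, by 3.8 kcal/mol, and going from the gas phase to the SMD (solvation model based on density) continuum model of acetonitrile at B3LYP-D3(BJ)/def2-SVP, in electronic energy, raises the barrier, counted from the separated molecules, by 2.7 kcal/mol.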